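`N#C[C@@H:7]1[C:5](=O)[CH:3]=[C:9]1c1ccncc1`

Start with the four-membered ring and what hangs on it. C7 carries a cyano group and one hydrogen. C9 carries a pyridine ring, joined through the carbon opposite its nitrogen. C5 is the ketone carbon, with its oxygen, and it stands between C7 and C3. C3 carries one hydrogen and is double-bonded to C9. The ring therefore holds a ketone and a carbon-carbon double bond side by side, with a substituent on each of the two carbons furthest from the oxygen's neighbour on the C3 side.

The step as drawn is `N#C[C@@H:7]1[C:5](=O)[CH:3]=[C:9]1c1ccncc1>>N#C/[CH:7]=[C:9](/c1ccncc1)[CH:3]=[C:5]=O`.

The step drawn here, read from left to right, is an electrocyclic ring opening of a cyclobutenone to a vinylketene.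

Reading the two sides, C5-C7 breaks. C5-C3 rises to a double bond, C9-C7 rises to a double bond, and C3-C9 drops to a single bond. The saddle point and the minima on both sides were optimised at B3LYP-D3(BJ)/def2-SVP in gas phase, and each other level named below is a single point on those structures. How high is the climb at the level of the optimisation? What does each other level give for this same saddle point? And what lies between the two ends of the path?

For the energies that come next, unless something else is named, barriers are counted from the minimum at the reactant end of the path and given in electronic energy, in the gas phase, at B3LYP-D3(BJ)/def2-SVP. The calculation gives this ring opening a barrier of 21.3 kcal/mol at B3LYP-D3(BJ)/def2-SVP in the gas phase, in electronic energy, above the minimum at the reactant end of the path. A single point on the same structures carries a barrier of 21.9 kcal/mol at B3LYP/def2-SVP//B3LYP-D3(BJ)/def2-SVP in the gas phase, in electronic energy, above the minimum at the reactant end of the path. With another basis set the step has a barrier of 19.5 kcal/mol at B3LYP-D3(BJ)/def2-TZVP//B3LYP-D3(BJ)/def2-SVP in the gas phase, in electronic energy, above the minimum at the reactant end of the path. Turning to another functional, there is a barrier of 22.5 kcal/mol at PBE0-D3(BJ)/def2-TZVP//B3LYP-D3(BJ)/def2-SVP in the gas phase, in electronic energy, above the minimum at the reactant end of the path. Next in the row comes a barrier of 23.8 kcal/mol at M06-2X/6-311+G(d,p)//B3LYP-D3(BJ)/def2-SVP in the gas phase, in electronic energy, above the minimum at the reactant end of the path. The row closes with a barrier of 26.8 kcal/mol at ωB97X-D/def2-SVP//B3LYP-D3(BJ)/def2-SVP in the gas phase, in electronic energy, above the minimum at the reactant end of the path.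

Now the two ends of the path, ring and open chain, in the same order of levels. Here the calculation has a reaction energy of -6.6 kcal/mol at B3LYP-D3(BJ)/def2-SVP in the gas phase, in electronic energy, between the minima at the two ends of the path, and then a reaction energy of -5.9 kcal/mol at B3LYP/def2-SVP//B3LYP-D3(BJ)/def2-SVP in the gas phase, in electronic energy, between the minima at the two ends of the path. The next two entries are a reaction energy of -8.5 kcal/mol at B3LYP-D3(BJ)/def2-TZVP//B3LYP-D3(BJ)/def2-SVP in the gas phase, in electronic energy, between the minima at the two ends of the path and a reaction energy of -3.7 kcal/mol at PBE0-D3(BJ)/def2-TZVP//B3LYP-D3(BJ)/def2-SVP in the gas phase, in electronic energy, between the minima at the two ends of the path. The row ends with a reaction energy of -5.9 kcal/mol at M06-2X/6-311+G(d,p)//B3LYP-D3(BJ)/def2-SVP in the gas phase, in electronic energy, between the minima at the two ends of the path and a reaction energy of -2.0 kcal/mol at ωB97X-D/def2-SVP//B3LYP-D3(BJ)/def2-SVP in the gas phase, in electronic energy, between the minima at the two ends of the path.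

How far does each level stand from the level of the optimisation? Back at the barrier, take the levels one by one. With B3LYP-D3(BJ)/def2-SVP as the reference, B3LYP/def2-SVP//B3LYP-D3(BJ)/def2-SVP moves the barrier, counted from the minimum at the reactant end of the path, by no more than 0.6 kcal/mol, in electronic energy in the gas phase: the two values count as about the same. For the other basis set, with B3LYP-D3(BJ)/def2-SVP as the reference, B3LYP-D3(BJ)/def2-TZVP//B3LYP-D3(BJ)/def2-SVP gives a barrier, counted from the minimum at the reactant end of the path, that is 1.8 kcal/mol lower, in electronic energy in the gas phase. Then the other functionals. With B3LYP-D3(BJ)/def2-SVP as the reference, PBE0-D3(BJ)/def2-TZVP//B3LYP-D3(BJ)/def2-SVP gives a barrier, counted from the minimum at the reactant end of the path, that is 1.2 kcal/mol higher, in electronic energy in the gas phase. With B3LYP-D3(BJ)/def2-SVP as the reference, M06-2X/6-311+G(d,p)//B3LYP-D3(BJ)/def2-SVP gives a barrier, counted from the minimum at the reactant end of the path, that is 2.5 kcal/mol higher, in electronic energy in the gas phase. With B3LYP-D3(BJ)/def2-SVP as the reference, ωB97X-D/def2-SVP//B3LYP-D3(BJ)/def2-SVP gives a barrier, counted from the minimum at the reactant end of the path, that is 5.5 kcal/mol higher, in electronic energy in the gas phase.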